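`O=c1o[cH:1][cH:4][cH:5][cH:8]1.C1CC1[CH:9]=[CH2:2]>>O=C1O[C@@H:1]2[CH:4]=[CH:5][C@H:8]1[C@@H:9](C1CC1)[CH2:2]2`

`O=c1o[cH:1][cH:4][cH:5][cH:8]1.Cc1ccc([CH:9]=[CH2:2])cc1>>Cc1ccc([C@H:9]2[C@@H:8]3C(=O)O[C@@H:1]([CH:4]=[CH:5]3)[CH2:2]2)cc1`

One class holds both reactions shown: taken from left to right as drawn, either one is a Diels-Alder reaction of a 2-pyrone with an alkene.

Same in both: the left-hand side is two molecules, the pyrone `O=c1o[cH:1][cH:4][cH:5][cH:8]1` and an alkene, and the right-hand side is one molecule. In the pyrone ring, C1 carries the ring oxygen and C8 carries the carbonyl carbon, with C4 and C5 between them. The alkene is C9-C2, and C2 is a plain methylene end. Two bonds form in both reactions: C8-C9 and C1-C2. No bond is broken outright, so the two molecules are joined into one bicycle, with C1 and C8 as its bridgeheads. C4-C1 drops to a single bond, C8-C5 drops to a single bond, and C9-C2 drops to a single bond. C5-C4 rises to a double bond.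

Now the one group that is changed. It sits on C9, directly on an atom whose bonds change, on both sides of each reaction. In the cyclopropyl member the left-hand alkene is `C1CC1[CH:9]=[CH2:2]`, with a three-membered carbon ring on C9. In the 4-methylphenyl member the left-hand alkene is `Cc1ccc([CH:9]=[CH2:2])cc1`, with a benzene ring on C9 and a methyl group at the ring position opposite that attachment, further off from the atoms whose bonds change. On the right-hand side of each, C9 is bonded to C8, to C2 and to that group.

Lower means further towards the negative; at 1.0 kcal/mol or less apart, two reaction energies are too close to call; the four reaction energies are electronic energies, computed for the gas phase; right-hand side less left-hand side, taken between the separate, relaxed molecules of the two sides: that is either member's reaction energy; the structures of reactants and products were optimised once, at B3LYP-D3(BJ)/def2-SVP, and both levels use them.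

At B3LYP/def2-SVP the cyclopropyl member shows a reaction energy of -16.8 kcal/mol, the 4-methylphenyl member one of -13.6 kcal/mol; the two differ by 3.2 kcal/mol, with the cyclopropyl member the lower.

The cyclopropyl member's reaction energy at B3LYP-D3(BJ)/def2-SVP amounts to -25.6 kcal/mol, the 4-methylphenyl member's to -23.3 kcal/mol; the cyclopropyl member's reaction energy is the lower of the two, by 2.3 kcal/mol.

The difference, the 4-methylphenyl member's reaction energy less the cyclopropyl member's, is what a formal exchange would cost or give: the 4-methylphenyl member's reaction forwards together with the cyclopropyl member's backwards.

The shifts from B3LYP/def2-SVP to B3LYP-D3(BJ)/def2-SVP are -8.8 kcal/mol (the cyclopropyl member) and -9.7 kcal/mol (the 4-methylphenyl member): the difference goes from +3.2 kcal/mol to +2.3 kcal/mol, a change of 0.9 kcal/mol.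

For 178 pairs from 125 reactions of the class, the median sizes are 9.7 kcal/mol for the shift of a reaction energy and 0.7 kcal/mol for the change of a difference; in eight pairs out of ten the change stays at 1.2 kcal/mol or less; 131 pairs can be ranked at B3LYP/def2-SVP, and at B3LYP-D3(BJ)/def2-SVP the ranking is unchanged in 112, reversed in none and lost, as too close, in 19; this pair was itself counted.

In the case of one more pair from this class, no correction is applied: the difference at B3LYP/def2-SVP is taken over at B3LYP-D3(BJ)/def2-SVP, and eight times out of ten that misses by 1.2 kcal/mol or less; of the 131 ranked pairs the ranking survives in 112; the 0.7 kcal/mol of a difference compares with 9.7 kcal/mol for a reaction energy on its own: at least double; what is measured is the change of level, not the error of either level.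

In this pair the difference changes by 0.9 kcal/mol, within the rule's 1.2 kcal/mol; the cyclopropyl member stays the lower member, at B3LYP/def2-SVP and at B3LYP-D3(BJ)/def2-SVP.

How often such an estimate holds was counted on some computed cases of the class; for further cases it may hold less often.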